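In `F[C:3]1=[C:5](c2ccncc2)[O:9][C:2](=[O:1])[C:6]1=[O:7]>>[O+:1]#[C-:2].F[C:3]([C:5](c1ccncc1)=[O:9])=[C:6]=[O:7]` two bonds have to break, O9-C2 and C2-C6, and both belong to the five-membered ring of the reactant. As drawn, from left to right, this step is a loss of carbon monoxide from a furan-2,3-dione to an alpha-oxoketene. The ring runs through C2, C6, C3, C5 and O9. C2 carries O1 as a carbonyl oxygen and C6 carries O7 in the same way, so the ring holds two neighbouring carbonyl carbons. C3 bears the fluorine, C5 bears the pyridine ring, and C3 and C5 share the one ring double bond. On the right of the arrow, C2 and O1 stand alone as `[C-]#[O+]`, and every other heavy atom stays in `[O:7]=[C:6]=[C:3](F)[C:5](=[O:9])c1ccncc1`. In that molecule O9-C5 rises to a double bond, C6-C3 rises to a double bond, and C3-C5 drops to a single bond, so the chain ends in a ketene at C6 and carries a ketone at C5. The fluorine stays on C3 and the pyridine ring stays on C5. What the drawing leaves open is how the two ring bonds give way and what the passage costs.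

By bond order is meant the Wiberg bond order in the IAO basis, by charge the IAO charge. In what comes, unless something else is named, barriers are counted from the minimum at the reactant end of the path and given in electronic energy, in the gas phase, at B3LYP-D3(BJ)/def2-SVP. Along the path the bonds to watch are O9-C2 and C2-C6. Once 3% of the stretch of the path in which the bonds change lies behind, the electronic energy at B3LYP-D3(BJ)/def2-SVP in the gas phase has come to 8.1 kcal/mol above the minimum at the reactant end of the path; O9-C2 measures 1.50 Å (bond order 0.85), C2-C6 measures 1.61 Å (0.84). The path has a single stage. Do O9-C2 and C2-C6 change together or one after the other? Along the path O9-C2 changes before C2-C6. In figures, O9-C2 has made half of its change by 24% of the stretch of the path in which the bonds change, and C2-C6 has made half of its change by 45% of that stretch.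

Where on that stretch does the transition state lie? The transition state is reached at 61% of that stretch. The atoms to look at there are C2, O9 and C6, the three that hold the two ring bonds. Once 61% of the stretch of the path in which the bonds change lies behind, the electronic energy at B3LYP-D3(BJ)/def2-SVP in the gas phase has come to 35.1 kcal/mol above the minimum at the reactant end of the path; O9-C2 measures 2.25 Å (bond order 0.15), C2-C6 measures 2.23 Å (0.25). How far has the pair of breaking bonds come by that point? The two breaking bonds have made 79% of their change in bond order at the transition state, on average: by that measure (under 40% early, over 60% late) it is late; where it lies on the way, in per cent of the stretch, is another measure. How high is the climb to the transition state? The calculation gives a barrier that comes to 35.1 kcal/mol above the minimum at the reactant end of the path, in electronic energy at B3LYP-D3(BJ)/def2-SVP in the gas phase. Beside it stands a barrier that comes to 32.7 kcal/mol above the minimum at the reactant end of the path, in electronic energy at ωB97M-V/def2-TZVP//B3LYP-D3(BJ)/def2-SVP in the gas phase.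

From the point at 61% of the stretch of the path in which the bonds change, the energy has 7.5 kcal/mol yet to fall to the minimum at the product end of the path. The calculation finds a reaction energy of 27.6 kcal/mol between the minima at the two ends of the path, in electronic energy at B3LYP-D3(BJ)/def2-SVP in the gas phase.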